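The reactant `[H]/N=[CH:7]/[O:6][CH:1](N)[NH2:4]` has an oxygen, O6, between two carbons. C7 carries the hydrogen H7 and a doubly bonded imine nitrogen. C1 carries one hydrogen and two amino groups, and one of these amino nitrogens is N4, which bears H4. The products are `[H]/[N:4]=[CH:1]/N`, `N=[C:7]=[O:6]` and `[H][H]`.

Which bonds must change? C7-H7 breaks, C1-O6 breaks and N4-H4 breaks, while H7-H4 forms. As drawn, C7-O6 rises to a double bond and C1-N4 rises to a double bond. The reacting atoms H7, C7, O6, C1, N4 and H4 form a ring of six atoms at the transition state.

What would one expect from the structures alone? The forecaster reasoned that the two nitrogens on C1 should steady a positive charge there. It reasoned that the fragment holding O6 could spread a negative charge onto its own nitrogen. The carbon-oxygen link between the two parts was therefore expected to stretch ahead of the others. The forecaster argued that N4 would give up H4 as a proton only once C1 had become cationic, and that H7 would turn hydridic only once the oxygen fragment had become anionic. It expected a path in two stages, with the two hydrogens meeting in the second. The forecaster judged that the saddle point should be central, since the heavy-atom cleavage would be advanced there while the hydrogen transfer would still be incomplete. It thought that making dihydrogen from a carbon-hydrogen and a nitrogen-hydrogen bond should be costly, and that the steadied ionic fragments should soften that cost.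

Two conventions come ahead of the numbers. On the energies, what follows is electronic energy at B3LYP-D3(BJ)/def2-SVP in the gas phase wherever nothing else is named, with each barrier counted from the minimum at the reactant end of the path. On the electronic measures, bond orders are Wiberg bond orders in the IAO basis and charges are IAO charges.

Where do the atoms stand near the reactant end of the stretch? The thing to look at is the link between O6 and C1, set beside the two bonds to hydrogen: at 24% of the stretch of the path in which the bonds change the electronic energy at B3LYP-D3(BJ)/def2-SVP in the gas phase is 15.0 kcal/mol above the minimum at the reactant end of the path, with H7-H4 at 2.00 Å (bond order 0.01), C7-H7 at 1.13 Å (0.88), C1-O6 at 2.07 Å (0.38), N4-H4 at 1.02 Å (0.89).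

What to look at next is the pair of hydrogens and the distance between them. Close to the top of the profile, at 75% of that stretch the energy is 34.6 kcal/mol, with H7-H4 at 1.00 Å (bond order 0.42), C7-H7 at 1.55 Å (0.34), C1-O6 at 2.65 Å (0.04), N4-H4 at 1.29 Å (0.45).

Where does the saddle point lie? In the calculation the transition state lies at 74% of the stretch of the path in which the bonds change. Regarding its character, the blind forecast that the transition state would be central holds: judged by how far the bond changes have come, the transition state is central.

Do the bonds change at once or in sequence? The forecast that C1-O6 would change before N4-H4 along the path holds: along the path N4-H4 lags behind C1-O6. For the two bonds that involve H7, along the path C7-H7 and H7-H4 change together. As to how many stages there are, the blind forecast that the path would run in two stages does not hold: the path runs in one stage.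

How high is the climb? The path's own top corresponds to a 34.7 kcal/mol barrier in electronic energy above the minimum at the reactant end of the path at B3LYP-D3(BJ)/def2-SVP in the gas phase. The second level of theory yields a 44.3 kcal/mol barrier in electronic energy above the minimum at the reactant end of the path at ωB97M-V/def2-TZVP//B3LYP-D3(BJ)/def2-SVP in the gas phase. Against the first of these values, the blind forecast of 50.0 kcal/mol for the barrier in electronic energy above the minimum at the reactant end of the path at B3LYP-D3(BJ)/def2-SVP in the gas phase was 15.3 kcal/mol too high.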